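`CN1[CH2:5][C:8](c2ccc([N+](=O)[O-])cc2)=[C:4](C)[CH2:1]1>>Cn1[cH:5][c:8](-c2ccc([N+](=O)[O-])cc2)[c:4](C)[cH:1]1.[H][H]`

`CN1[CH2:5][C:8](C(F)(F)F)=[C:4](C)[CH2:1]1>>Cn1[cH:5][c:8](C(F)(F)F)[c:4](C)[cH:1]1.[H][H]`

Taken from left to right as drawn, the one reaction is a loss of dihydrogen from a five-membered ring (a 1,4-elimination across the ring) and so is the other.

Both members share one ring frame: a five-membered ring of the nitrogen, C1, C4, C8 and C5, with a methyl group on the nitrogen and a methyl group on C4. On the left-hand side of each reaction stands a single molecule, in which C1 and C5 are methylene carbons bonded to the nitrogen and C8-C4 is the one double bond of the five-membered ring. On the right-hand side stand two molecules: a pyrrole bearing these substituents, and dihydrogen. The right-hand side has a bond that the left-hand side lacks, H5-H1, and the bonds H5-C5 and C1-H1 are gone. Within the ring, C5-C8 and C4-C1 each rise to a double bond, and C8-C4 drops to a single bond. The one group that is changed is a 4-nitrophenyl group, bonded through a ring carbon, in the 4-nitrophenyl member, and a trifluoromethyl group, bonded through its carbon, in the trifluoromethyl member. On both sides the group stands on C8, an atom of C5-C8 and C8-C4. C8 is next to C5, the carbon of the broken H5-C5 bond; C1, the carbon of the broken C1-H1 bond, lies two bonds from C8, through C4.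

Lower means further towards the negative; at 1.0 kcal/mol or less apart, two reaction energies are too close to call; neither the kind of energy nor the medium changes: each number is an electronic reaction energy in the gas phase; at neither level is a structure relaxed again: reactants and products stand as optimised at B3LYP-D3(BJ)/def2-SVP; both reaction energies are defined alike: the difference between the separate, relaxed molecules of the two sides, with the left-hand side subtracted.

The reaction energies at M06-2X/def2-TZVP are 5.0 kcal/mol (the 4-nitrophenyl member) and 3.3 kcal/mol (the trifluoromethyl member); the trifluoromethyl member's reaction energy is the lower of the two, by 1.7 kcal/mol.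

Taken at ωB97M-V/def2-TZVP, the reaction energy is 7.2 kcal/mol in the 4-nitrophenyl member's case and 5.4 kcal/mol in the trifluoromethyl member's; the trifluoromethyl member's reaction energy is the lower of the two, by 1.8 kcal/mol.

The difference, the trifluoromethyl member's reaction energy less the 4-nitrophenyl member's, is itself a reaction energy: that of a formal exchange, the trifluoromethyl member's reaction run forwards and the 4-nitrophenyl member's run backwards.

Between M06-2X/def2-TZVP and ωB97M-V/def2-TZVP the shifts in reaction energy are +2.2 kcal/mol for the 4-nitrophenyl member, +2.1 kcal/mol for the trifluoromethyl member; with its sign, the difference is -1.7 kcal/mol before and -1.8 kcal/mol after the change, 0.1 kcal/mol apart.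

Within the class (213 counted pairs from 178 reactions), the median shift of a reaction energy is 1.3 kcal/mol in size, the median change of a difference 0.1 kcal/mol; eight in ten differences change by 0.2 kcal/mol or less; a lower member is named at M06-2X/def2-TZVP in 90 pairs; at ωB97M-V/def2-TZVP that member stays lower in 87, gives way in none, and the call is too close in 3; that count includes this pair.

Given a further pair from this class, the difference at M06-2X/def2-TZVP is kept as the estimate at ωB97M-V/def2-TZVP, with 0.2 kcal/mol either way covering eight cases out of ten; of the 90 ranked pairs the ranking survives in 87; for a single reaction energy the median shift is 1.3 kcal/mol, two times the difference's 0.1 kcal/mol or more; the counts compare one setting with the other and give no verdict on either level.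

Held against that rule, this pair's difference changes by 0.1 kcal/mol, within the rule's 0.2 kcal/mol; and the trifluoromethyl member keeps the lower reaction energy from M06-2X/def2-TZVP to ωB97M-V/def2-TZVP.

How often such an estimate holds was counted on some computed cases of the class; for further cases it may hold less often.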